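The ring of reacting atoms at the transition state of `CC(C)/[CH:4]=[S+:8]/[O-:6].C[C:7](C(F)F)=[CH2:3]>>CC(C)[C@@H:4]1[S:8][O:6][CH2:3][C@:7]1(C)C(F)F` has five members, C4, S8, O6, C3 and C7, and the transition state is exo. Three of these atoms come from `CC(C)/[CH:4]=[S+:8]/[O-:6]`, in which C4 carries one hydrogen and the isopropyl group and is double-bonded to S8. S8 bears a formal positive charge and is singly bonded to O6, which bears a formal negative charge. The other two atoms come from the alkene `C[C:7](C(F)F)=[CH2:3]`, whose double bond joins the methylene end C3 to C7. C7 carries a methyl group and a difluoromethyl group. The two partners can link only through new bonds at both ends of the three-atom unit. At its carbon end, C4-C7 forms and joins C4 to the substituted alkene carbon. At its oxygen end, O6-C3 forms and joins O6 to the methylene end. These two bonds form in the same step. C4-S8 drops to a single bond, and C7-C3 drops to a single bond. S8-O6 is drawn single on both sides of the reaction. The formal charges of the reactant are absent from the drawn product `CC(C)[C@@H:4]1[S:8][O:6][CH2:3][C@:7]1(C)C(F)F`, where S8 carries two single bonds, one to C4 and one to O6. The atoms of that product connect in the sequence C4, S8, O6, C3, C7 and back to C4. C4 holds a hydrogen, the isopropyl group, S8 and C7, and C7 holds the methyl group, the difluoromethyl group, C3 and C4, so both are drawn as stereocentres. How high is the saddle point of this step? Energies are electronic, at B3LYP-D3(BJ)/def2-SVP; the barrier is counted from the complex of the two partners; each number in a solvent rests on single points at the gas-phase geometries and is set against the gas phase; 0.5 kcal/mol or less counts as about the same. For this step the calculation gives a barrier of 19.0 kcal/mol in the gas phase. With the conductor-like model, acetonitrile raises the barrier by 0.2 kcal/mol; toluene raises it by 0.1 kcal/mol: both count as about the same as in the gas phase. With SMD, acetonitrile lowers the barrier by 0.4 kcal/mol; toluene leaves it unchanged to the tenth of a kcal/mol: both count as about the same as in the gas phase. Between the conductor-like model and SMD the barrier differs most for acetonitrile: by 0.6 kcal/mol, SMD's being the lower. The charges are IAO charges. The labelled atoms are C4, S8 and O6 of `CC(C)/[CH:4]=[S+:8]/[O-:6]` and C3 and C7 of `[CH2:3]=[C:7](C)C(F)F`; at them C4-C7 and O6-C3 form, C4-S8 and C7-C3 drop to single bonds, and S8-O6 is drawn single on both sides. The labelled atoms bear 0.50 e less charge, whatever its sign, at the transition state than at the reactant end of the path. Take 100 steps computed alike whose labelled atoms bear over 0.10 e less charge, signs aside, at the transition state: acetonitrile in the conductor-like model lowers the barrier in 31 of them, leaves it about the same in 36 and raises it in 33; this step is among the 36 with about the same barrier; in SMD acetonitrile leaves this step's barrier about the same. Endo and exo go by the alkene's methyl group here, and not by its difluoromethyl group. Oxidised sulfur needs a larger basis than def2-SVP. With the geometries unchanged, a better level, ωB97M-V/def2-TZVP, gives this step a gas-phase barrier of 27.1 kcal/mol.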